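Which bonds have to be made and broken here, and between which atoms? You read them off the reaction as drawn: `C1C[C:6](=[CH2:9])[C:5](=[CH2:8])C1.c1coc([CH:7]=[S:3])n1>>c1coc([C@H:7]2[CH2:9][C:6]3=[C:5](CCC3)[CH2:8][S:3]2)n1`. As drawn, from left to right, this step is a hetero-Diels-Alder reaction of a diene with a thiocarbonyl compound.

Two bonds form: C9-C7, between two carbons, and C8-S3, between carbon and sulfur. What gives way to them? C7-S3 drops to a single bond. C9-C6 drops to a single bond, and so does C5-C8, while C6-C5, drawn single in the diene, rises to a double bond.

What are the molecules on the left? You have `[CH2:9]=[C:6]1CCC[C:5]1=[CH2:8]`, a five-membered carbon ring in which the adjacent ring atoms C5 and C6 each carry an exocyclic methylene end, C8 on C5 and C9 on C6. Both ends are unsubstituted. Beside it stands `[S:3]=[CH:7]c1ncco1`, a thioaldehyde. Its C7 bears one hydrogen and an oxazole ring, attached through the ring carbon between oxygen and nitrogen.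

And on the right? You have one molecule, `c1coc([C@H:7]2[CH2:9][C:6]3=[C:5](CCC3)[CH2:8][S:3]2)n1`. Its new six-membered ring runs through S3, C7, C9, C6, C5 and C8, and it shares C6-C5 with the five-membered carbon ring. In this product C7 is a stereocentre, drawn as one configuration, and the oxazole ring sits there.

Energies, geometries and harmonic frequencies alike come from B3LYP-D3(BJ)/def2-SVP, gas phase; both reaction energies are differences between the separate, relaxed molecules of the two sides, product side less reactant side; the class is one in which two molecules become one; for the free energies every species is an ideal gas at 1 atm and 298.15 K; the entropy term is minus the temperature times the change of entropy, product side less reactant side, a plus sign for entropy lost. A correction of +17.2 kcal/mol leads from this step's reaction energy of -42.3 kcal/mol in electronic energy to -25.1 kcal/mol in free energy. The entropy term, taken alone, is +14.0 kcal/mol: joining two molecules into one turns translation and rotation into vibration; zero-point energy and thermal enthalpy make up the other +3.2 kcal/mol of the correction. For the 30,148 computed steps of whatever class in which two molecules become one, the largest with 28 non-hydrogen atoms, the median of the corrections is +18.1 kcal/mol and four in five fall between +16.0 kcal/mol and +19.8 kcal/mol; a step of an unknown class can go by the rule by the count of molecules: add 18.1 kcal/mol to its electronic reaction energy, with a margin of 2.1 kcal/mol. That count is mostly of cycloadditions, though, and a whole class of any kind can lie outside its margin, often at about 15 kcal/mol. +17.9 kcal/mol is the median correction of 160 counted steps of this one class; four in five of them lie from +16.9 kcal/mol to +18.9 kcal/mol; the step told here stands inside that range. The reaction energy in free energy of a further step of this class is estimated as its electronic reaction energy plus 17.9 kcal/mol, the margin being 1.0 kcal/mol (that range's widest reach from the median: at least four in five of the counted corrections are inside that margin); what the margin covers is the correction's spread, not the error of a reaction energy. For this step the estimate by the count of molecules is -24.2 kcal/mol, the computed value -25.1 kcal/mol: 0.9 kcal/mol away, inside the count's margin of 2.1 kcal/mol. By the class's rule the estimate is -42.3 kcal/mol plus 17.9 kcal/mol, or -24.4 kcal/mol: a gap of 0.7 kcal/mol to the computed -25.1 kcal/mol, inside that rule's margin of 1.0 kcal/mol; of the two the class's rule lands nearer.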